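`C/[N:5]=[N+:4](\C)[N-:6]C.C[C:8]#[C:7]C(F)F`

The ring in which the bonds change has five atoms at the saddle point, N5, N4, N6, C7 and C8, and the reaction that brings them into it is `C/[N:5]=[N+:4](\C)[N-:6]C.C[C:8]#[C:7]C(F)F>>C[N:5]1[N:4](C)[N:6](C)[C:7](C(F)F)=[C:8]1C`. Reading the partners off the drawing: `C/[N:5]=[N+:4](\C)[N-:6]C` is an open chain of three nitrogens, N5, N4 and N6, each with a methyl group. N5 is double-bonded to N4, N4 carries a positive formal charge, and N6 carries a negative one and is joined to N4 by a single bond. The other partner, `C[C:8]#[C:7]C(F)F`, is an alkyne: C7 and C8 share the triple bond, C7 holds the difluoromethyl group and C8 holds a methyl group.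

Now count the ends. The chain has two ends, N5 and N6, and the alkyne offers two carbons, so closing a ring takes two new bonds. The labels pair them: N5-C8 forms and N6-C7 forms, in the same step. This pairing puts the nitrogen drawn with the negative charge on the carbon with the difluoromethyl group, and the nitrogen of the double bond on the carbon with the methyl group. N4 keeps N5, N6 and its methyl group as neighbours throughout.

The product `C[C:8]1=[C:7](C(F)F)[N:6](C)[N:4](C)[N:5]1C` has a five-membered ring. All its nitrogens have three single bonds, the one double bond in the ring is C8-C7, and no formal charge remains in the drawing.

How high is the barrier to this ring closure?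

Each number in a solvent rests on single points at the gas-phase geometries, in electronic energy at B3LYP-D3(BJ)/def2-SVP, and is set against the gas phase; the barrier is counted from the complex of the two partners; up to 0.5 kcal/mol counts as about the same. The calculation gives the ring closure a barrier of 17.3 kcal/mol in the gas phase. C7 and C8 stay bonded to each other in every drawn structure of this step. The conductor-like model lowers the barrier by 0.8 kcal/mol in acetonitrile and lowers it by 0.4 kcal/mol in toluene: the second counts as about the same as in the gas phase. SMD lowers the barrier by 1.3 kcal/mol in acetonitrile and lowers it by 0.7 kcal/mol in toluene. Each of the three ring nitrogens carries a methyl group as drawn in `C[C:8]1=[C:7](C(F)F)[N:6](C)[N:4](C)[N:5]1C`. For each solvent the two continuum models, the conductor-like one and SMD, give barriers within 0.5 kcal/mol of each other. By charge is meant the IAO charge. The labelled atoms are the chain nitrogens N5, N4 and N6 and the alkyne carbons C7 and C8: N5-C8 and N6-C7 form, N5-N4 drops to a single bond, C8-C7 drops to a double bond, and N4-N6 is drawn single on both sides. Signs aside, the labelled atoms bear 0.30 e less charge at the transition state than at the reactant end of the path. Of every 100 steps computed alike whose labelled atoms bear over 0.10 e less charge, signs aside, at the transition state, acetonitrile in the conductor-like model lowers the barrier in 31, leaves it about the same in 38 and raises it in 31: this step is one of the 31 with the lower barrier; in SMD acetonitrile lowers this step's barrier.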